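The reactant `C[C:6]1=[C:1](N)[C:7](=O)[CH:2](C)O1` is a ring of five atoms: C6, C1, C7, C2 and an oxygen that links C2 back to C6. C6 carries a methyl group and is drawn with a double bond to C1. C1 carries an amino group. C7 is a carbonyl carbon, and C2 next to it bears a methyl group and a hydrogen.

What has to change to reach `C[C:6]1([C:1](N)=[C:7]=O)O[CH:2]1C`? C2-C7 breaks and C2-C6 forms, so C2, C6 and the ring oxygen end up in a ring of three atoms. C6-C1 drops to a single bond, and C7-C1 rises to a double bond, which leaves C1, C7 and the former carbonyl oxygen as a chain of two cumulated double bonds hanging on C6. At the saddle point the reacting atoms form a ring of four atoms.

What would one anticipate from the drawings alone? The forecaster reasoned that a conjugated ring is traded for a small ring and a cumulated side chain, so the product should lie well above the reactant. It therefore expected a transition state close to the product side and a barrier above that of ordinary pericyclic steps. The forecaster argued that C2 would have to loosen from C7 before it could come within bonding reach of C6, so the cleavage was expected to run ahead of the ring closure. The forecaster thought that a separated charged or open-shell intermediate would cost still more in the absence of a medium, so a single passage without an intermediate was expected.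

Two conventions are needed for walking the path: unless something else is named, an energy here is an electronic energy at B3LYP-D3(BJ)/def2-SVP in the gas phase, and a barrier is counted from the minimum at the reactant end of the path, and bond orders are Wiberg bond orders in the IAO basis and charges are IAO charges.

Where do C2, C6 and C7 stand near the reactant end? 3% into the stretch of the path in which the bonds change, the electronic energy at B3LYP-D3(BJ)/def2-SVP in the gas phase stands at 38.7 kcal/mol above the minimum at the reactant end of the path; C2-C6 is 2.12 Å long (bond order 0.02), C2-C7 is 1.69 Å long (0.84).

The next place to look is the middle of the stretch, again at the two bonds of C2. 51% into that stretch the energy stands at 81.3 kcal/mol; C2-C6 is 1.88 Å long (bond order 0.39), C2-C7 is 2.16 Å long (0.36).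

How does each of the two bonds progress? C2-C7 is half changed at 43% of the stretch of the path in which the bonds change, and C2-C6 is half changed at 57% of that stretch. As to the sequence, the blind forecast that C2-C7 would change before C2-C6 along the path has the numbers leaning its way: they put C2-C7 ahead, though not by enough on every measure for a firm call.

Does anything interrupt the passage from one minimum to the other? The forecast that the path would run in one stage holds: the path runs in one stage.

Where is the top? In the calculation the transition state lies at 59% of the stretch of the path in which the bonds change. On its position, the blind forecast that the transition state would be late holds: judged by how far the bond changes have come, the transition state is late.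

How high is it? The path's own top corresponds to an 82.5 kcal/mol barrier in electronic energy above the minimum at the reactant end of the path at B3LYP-D3(BJ)/def2-SVP in the gas phase. A single-point energy on the same geometries yields an 82.5 kcal/mol barrier in electronic energy above the minimum at the reactant end of the path at ωB97M-V/def2-TZVP//B3LYP-D3(BJ)/def2-SVP in the gas phase. For the height, the blind forecast of 47.0 kcal/mol for the barrier in electronic energy above the minimum at the reactant end of the path at B3LYP-D3(BJ)/def2-SVP in the gas phase was 35.5 kcal/mol too low.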